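The bonds to be made and broken in `O/[N:1]=[CH:8]\O.C[CH:7]=O>>C[C:7](=O)[N:1](O)[CH2:8]O` go by their labels: C8-H7 and N1-C7 form, C7-H7 breaks, and C8-N1 drops to a single bond. What changes in this step is this: a carbon-hydrogen bond forms, a carbon-nitrogen bond forms, a carbon-hydrogen bond breaks and a carbon-nitrogen double bond becomes a single bond; the class of this step holds steps that start from two molecules, taken from a public data set and computed anew, that share one pattern of such changes with it. Membership goes by the changing bonds and by which of them share an atom, not by what else the molecules bear; the largest member has 9 non-hydrogen atoms.

One reactant, `O/[N:1]=[CH:8]\O`, is built on the double bond between C8 and N1. C8 carries a hydroxy group and one hydrogen, N1 carries a hydroxy group, and in the drawing these two hydroxy groups lie on the same side of the double bond. The other reactant, `C[CH:7]=O`, is acetaldehyde: C7 is its carbonyl carbon, bonded to the methyl group, the carbonyl oxygen and the aldehyde hydrogen H7. Each new bond starts from one end of the double bond: N1 takes C7, and C8 takes H7. The two atoms that N1 and C8 receive are the two atoms of the breaking bond C7-H7. At the saddle point the reacting atoms form a ring of four atoms, joined in the sequence C7, H7, C8, N1. In the product, `C[C:7](=O)[N:1](O)[CH2:8]O`, C7 is the carbonyl carbon of an amide, N1 is its nitrogen and bears C7, C8 and a hydroxy group, and C8 now bears two hydrogens, one of them the former H7, beside N1 and its hydroxy group.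

Both barriers count from the separated molecules, at B3LYP-D3(BJ)/def2-SVP, with geometries and harmonic frequencies of that level, as ideal gases at 298.15 K and 1 atm each; in this class two molecules meet at the saddle point. Three terms lead from the electronic barrier to the free energy of activation: zero-point energy, thermal enthalpy, and minus the temperature times the entropy, each as a change. The electronic barrier of this step, 55.4 kcal/mol, becomes 67.5 kcal/mol in free energy: the correction amounts to +12.1 kcal/mol. By itself the entropy term is +13.6 kcal/mol: two molecules that moved freely are one unit at the saddle point, and that motion is now vibration. 31 steps of the class are counted: their median correction is +11.3 kcal/mol, and four of five run from +10.3 kcal/mol to +13.1 kcal/mol; this step's correction lies inside that range. With 11.3 kcal/mol added, the electronic barrier met the barrier in free energy within 1.8 kcal/mol in at least four of five counted steps; the same serves for a further step of the class. On this step the rule predicts 66.7 kcal/mol, the calculation finds 67.5 kcal/mol, 0.8 kcal/mol away, inside the margin.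

How often such an estimate holds was counted on some computed cases of the class; for further cases it may hold less often.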